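Question: how does `N/[C:7](C[CH:8]=O)=[N:4]\O` close to `N[C@@H]1CC(=O)N1O`, what does the transition state look like, and how high is the climb?

The forecaster pictured a single event with two parts, a hydrogen shift coupled to a ring closure. As drawn, the aldehyde hydrogen H8 leaves the carbonyl carbon C8 and arrives on C7, the carbon that bears the amino group. The nitrogen N4, which carries the hydroxyl group, bonds to C8. The product is a ring of four atoms: C7, the methylene carbon, C8 and N4. In labels, C8-H8 breaks, C7-H8 forms, C8-N4 forms, and C7-N4 drops to a single bond.

The forecaster reasoned that the hydrogen would have to bridge C8 and C7 while N4 bends toward C8. It thought this arrangement awkward and expected the cost of the small ring to be felt already at the saddle point. The substituents were thought to help only a little. The forecaster argued that the amino group should make C7 a poor acceptor of a hydride-like hydrogen, and that the hydroxyl group should reduce the nucleophilicity of N4. The forecaster concluded that the barrier should be very high. For the geometry, it expected the bond from C8 to H8 to be stretched but not yet broken. The new bond from N4 to C8 was expected to be still long, since the forecaster thought that ring closure would trail the hydrogen motion. The saddle point as a whole was expected to lie midway along the path.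

Now the calculation, beginning with geometry. In the reactant the aldehyde bond is an ordinary one, with C8-H8 measuring 1.12 Å at the reactant end of the path. The optimised saddle point, in which the reacting atoms form a ring of four, has C8-H8 measuring 1.50 Å at the transition state. On this length, the forecast of 1.35 Å for C8-H8 is 0.15 Å shorter than the calculated value and counts as a hit. The ring-closing contact comes next, with C8-N4 measuring 1.58 Å and C8-N4 measuring 1.38 Å at the product end of the path. The blind forecast of 1.90 Å for C8-N4 at the transition state is 0.32 Å longer than the calculated value. The third contact completes the set, with C7-H8 measuring 1.72 Å.

How far has each bond come? A convention is needed: by bond order is meant the Wiberg bond order in the IAO basis, by charge the IAO charge, at B3LYP-D3(BJ)/def2-SVP. At the saddle point C8-N4 has covered 63% of the way to its product bond order at the transition state, and C8-H8 has covered 55% of the way to its product bond order. For the arriving hydrogen, C7-H8 has covered 27% of the way to its product bond order. By these bond orders, the guess that ring closure would trail the hydrogen motion does not hold. The hydrogen itself carries 0.10 e on H8 at the reactant end of the path and -0.14 e on H8 at the transition state. Over the set, on average the three forming and breaking bonds stand at 48% of their change in bond order. As to where the saddle point lies, the blind forecast that the transition state would be central holds: this is a central transition state.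

The energies remain, and energies are given in electronic energy at ωB97M-V/def2-TZVP//B3LYP-D3(BJ)/def2-SVP in the gas phase, unless something else is named, and a barrier is counted from the minimum at the reactant end of the path. Between the two ends the computation gives a reaction energy of 7.6 kcal/mol in electronic energy between the minima at the two ends of the path at ωB97M-V/def2-TZVP//B3LYP-D3(BJ)/def2-SVP in the gas phase. The climb to the saddle point comes out as a barrier of 82.8 kcal/mol in electronic energy above the minimum at the reactant end of the path at ωB97M-V/def2-TZVP//B3LYP-D3(BJ)/def2-SVP in the gas phase. For the height, the blind forecast of 50.0 kcal/mol for the barrier in electronic energy above the minimum at the reactant end of the path at ωB97M-V/def2-TZVP//B3LYP-D3(BJ)/def2-SVP in the gas phase lies 32.8 kcal/mol under the calculated value.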